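How far along its path does the saddle point of this step lie, and does that go with the rest of its class?

Let us begin with the groups on the reacting atoms, which you can read straight from the drawing: `C/[N+:5]([CH2-:3])=[CH:1]\C#N.CC(=O)N[CH:4]=[CH2:9]>>CC(=O)N[C@H:4]1[CH2:3][N:5](C)[C@@H:1](C#N)[CH2:9]1`. On the left stands `[CH2-:3]/[N+:5](C)=[CH:1]/C#N`, where C1 bears one hydrogen and a cyano group, N5 bears a methyl group, and C3 is a methylene end with a formal negative charge. Beside it stands `[CH2:9]=[CH:4]NC(C)=O`, where C4 bears one hydrogen and the nitrogen of an acetamide group, and C9 is a methylene end with two hydrogens. As drawn, from left to right, this step is a 1,3-dipolar cycloaddition of an azomethine ylide to an alkene.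

Look at the ylide. Its three-atom stretch runs C1, N5, C3. N5 sits in the middle with a formal positive charge, a double bond to C1 and a single bond to C3. The cyano group hangs on one end of that stretch, and the other end carries two hydrogens. The alkene offers the two atoms C4 and C9, joined by a double bond. The amide nitrogen on C4 carries a hydrogen and an acetyl group.

Now the bonds. Two bonds form. C1-C9 joins the carbon with the cyano group to the methylene end of the alkene. C3-C4 joins the methylene end of the ylide to the carbon with the amide nitrogen. C9-C4 and C1-N5 each drop to a single bond. C3-N5 is drawn single on both sides.

The product `CC(=O)N[C@@H:4]1[CH2:9][C@H:1](C#N)[N:5](C)[CH2:3]1` is a five-membered ring of four carbons and one nitrogen. Walking round it from C4 you pass C3, N5, C1 and C9, and then you are back at C4. The cyano group stays on C1, the methyl group on N5 and the amide nitrogen on C4, and C3 and C9 are the ring's two methylene groups. C1 and C4 are stereocentres in the product, each drawn with a defined configuration. The path in question runs through the endo transition state, and it was followed from that saddle point down to both ends.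

A bond's progress is the share made of its change in Wiberg bond order from end to end of the path; the energies, electronic, in the gas phase, at B3LYP-D3(BJ)/def2-SVP, count from the complex of the two partners. The step has a barrier of 12.8 kcal/mol and a reaction energy of -35.2 kcal/mol. The saddle point has C1-C9 at 2.42 Å (bond order 0.28) and C3-C4 at 2.26 Å (bond order 0.33). The 258 steps of its class, computed alike, have a median of 27% for how far the two forming bonds have come at the saddle point, and eight of ten lie between 20% and 30%; here it is 32% on the mean: this step lies over the upper end of that span. Halved at the median of their reaction energies, -43.0 kcal/mol, these steps show a median of 26% at the saddle points of the more downhill half and of 27% in the other half: within a point of each other: in this class the two halves do not part; this step is of the less downhill half. Over 87 classes computed alike the classes' saddle points lie at a median of 27% in the most downhill third of the classes, by their median reaction energies (-107.9 kcal/mol to -31.5 kcal/mol), of 39% in the middle third and of 51% in the third at the uphill end (-9.5 kcal/mol to +39.7 kcal/mol); this step's class, at -43.0 kcal/mol, stands in the first third; for related steps textbooks know this direction, the more downhill the earlier the saddle point, as the Hammond postulate. A next step of this step's class has 7 points to allow for around the class's median: eight of ten or more of its steps keep within that. For steps much like this one the more reliable ωB97M-V/def2-TZVP puts the reaction energy about 10 kcal/mol lower than B3LYP-D3(BJ)/def2-SVP does, which would make it about -45 kcal/mol for this step. At ωB97M-V/def2-TZVP the median reaction energy for this step's class would be about -52 kcal/mol in place of -43.0 kcal/mol.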